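Start with the groups. In the amine `C[C:1]([CH3:2])([CH3:5])N`, C1 carries an amino group and three methyl groups, and two of those methyl carbons are the labelled C2 and C5. The partner `[H]/[N:9]=[N:3]\C#N` has a nitrogen-nitrogen double bond, with a hydrogen on N9 and a cyano group on N3. Written out with its labels, the step is `C[C:1](N)([CH3:2])[CH3:5].[H]/[N:9]=[N:3]\C#N>>C[C:1](N)=[CH2:2].N#C[N:3]([NH2:9])[CH3:5]`.

Now follow the labels across the arrow. C1-C5 breaks and C5-N3 forms, so a methyl group passes from carbon to nitrogen. C2-H2 breaks and H2-N9 forms, so a hydrogen from a second methyl group passes to N9. C1-C2 rises to a double bond and N3-N9 drops to a single bond. The amino group and the third methyl group stay on C1, and the cyano group stays on N3. At the saddle point the reacting atoms C1, C2, H2, N9, N3 and C5 form a ring of six atoms.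

The saddle point and the minima on both sides were optimised at B3LYP-D3(BJ)/def2-SVP, and every other level here is a single point on those geometries. A barrier quoted in a paper is always a barrier at some level, and that is what a synthetic chemist has to keep in mind when reading one. How high does this saddle point stand above the two starting molecules? How much does the figure depend on the level chosen? And what is the balance between the two sides of the equation?

For what comes now, unless something else is named, an energy here is an electronic energy at B3LYP-D3(BJ)/def2-SVP in the gas phase, and a barrier is counted from the separated molecules. The geometry's own level gives a 62.2 kcal/mol barrier in electronic energy above the separated molecules at B3LYP-D3(BJ)/def2-SVP in the gas phase. Taking the other levels one name at a time, the calculation gives a 69.8 kcal/mol barrier in electronic energy above the separated molecules at B3LYP/def2-SVP//B3LYP-D3(BJ)/def2-SVP in the gas phase. Then comes a 75.3 kcal/mol barrier in electronic energy above the separated molecules at M06-2X/def2-TZVP//B3LYP-D3(BJ)/def2-SVP in the gas phase. The last name on the list brings a 77.6 kcal/mol barrier in electronic energy above the separated molecules at ωB97M-V/def2-TZVP//B3LYP-D3(BJ)/def2-SVP in the gas phase.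

Now the balance between the two sides, in the same order. The geometry's own level has a reaction energy of -12.4 kcal/mol in electronic energy between the separate, relaxed molecules of the two sides at B3LYP-D3(BJ)/def2-SVP in the gas phase. Next stands a reaction energy of -13.8 kcal/mol in electronic energy between the separate, relaxed molecules of the two sides at B3LYP/def2-SVP//B3LYP-D3(BJ)/def2-SVP in the gas phase. Then comes a reaction energy of -11.7 kcal/mol in electronic energy between the separate, relaxed molecules of the two sides at M06-2X/def2-TZVP//B3LYP-D3(BJ)/def2-SVP in the gas phase. The list closes with a reaction energy of -9.3 kcal/mol in electronic energy between the separate, relaxed molecules of the two sides at ωB97M-V/def2-TZVP//B3LYP-D3(BJ)/def2-SVP in the gas phase.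

What separates each barrier from the one at the geometry's own level? Taking the names in the same order once again, in electronic energy in the gas phase, the change from B3LYP-D3(BJ)/def2-SVP to B3LYP/def2-SVP//B3LYP-D3(BJ)/def2-SVP raises the barrier, counted from the separated molecules, by 7.6 kcal/mol. For the next name, in electronic energy in the gas phase, the change from B3LYP-D3(BJ)/def2-SVP to M06-2X/def2-TZVP//B3LYP-D3(BJ)/def2-SVP raises the barrier, counted from the separated molecules, by 13.0 kcal/mol. For the last, in electronic energy in the gas phase, the change from B3LYP-D3(BJ)/def2-SVP to ωB97M-V/def2-TZVP//B3LYP-D3(BJ)/def2-SVP raises the barrier, counted from the separated molecules, by 15.4 kcal/mol.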